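In the drawn reaction `c1(Cl)[c:9]c(c(cc1Cl)C(c1cc(n[nH]1)C(F)(F)F)=O)OC[CH:4]=[CH2:7]>>FC(F)(c1cc(C(=O)c2c3OC[C@H:4]([c:9]3c(Cl)c(c2)Cl)[CH2:7])[nH]n1)F`, C9 is a ring carbon with an unpaired electron and no hydrogen. One neighbour of C9 carries a chlorine atom; the other carries the oxygen of the allyl group. That oxygen is joined through a methylene group to C4, which is double-bonded to the terminal methylene carbon C7. The ketone carbonyl with its trifluoromethyl pyrazole stands on the next ring carbon beyond the oxygen-bearing one.

Which bonds change? C4-C9 forms, and C7-C4 falls to a single bond. The new ring holds C9, the oxygen-bearing ring carbon, the oxygen, the methylene carbon and C4, and the unpaired electron stands on C7 in the product. In kind, the step is a five-membered ring closure by an aryl radical onto an allyl group.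

How far apart are C4 and C9 at the saddle, and how much of the double bond remains there? The computed geometry shows C4-C9 measuring 2.40 Å at the saddle and C7-C4 at 1.34 Å at the saddle point. The drawn double bond appears as C7-C4 at 1.32 Å at the path's start. The same two bonds appear as C4-C9 at 1.52 Å at the path's end and C7-C4 at 1.48 Å at the product end of the path.

How high is the barrier for this step, and where does it finish? For the energies, gas-phase electronic energy is meant, measured from the path's first minimum. The neural network potential OrbMol v2 provided energies and structures. The computation returns a 1.6 kcal/mol barrier. Next comes a -35.8 kcal/mol reaction energy, between the minima at either end. The path started from one starting conformer. The potential imitates ωB97M-V/def2-TZVPD.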